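I start with the drawing. On the left of `c1ccc(-c2cn[c:1]([N:3]=[N+:7]=[N-:6])[n:5]c2)nc1>>c1ccc(-c2cn[c:1]3[n:3][n:7][n:6][n:5]3c2)nc1`, C1 carries an azide group, the chain N3, N7, N6. C1 is a carbon of a six-membered ring with two nitrogens, and both of those nitrogens are bonded directly to C1. N5 is one of them. The ring carbon para to C1 carries a pyridine ring, joined through the carbon next to the pyridine nitrogen.

Now I walk along the bonds. N5, C1, N3, N7 and N6 make a chain of five atoms, and its two ends are N5 and N6. On the right of the drawing, N5-N6 is a new bond. On the left, N7 has a formal plus charge and N6 a formal minus charge. On the right, both formal charges are gone. The product as drawn has a new ring of five atoms, four of them nitrogen, fused to the six-membered ring.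

As drawn, from left to right, this step is an azide-tetrazole ring closure.

So I have the change. Now I need its energies. The saddle point and the minima on both sides were optimised at B3LYP-D3(BJ)/def2-SVP. The level is B3LYP-D3(BJ)/def2-SVP in the gas phase and the energies are given in electronic energy, unless something else is named; a barrier is counted from the reactant at its lowest located minimum.

How high is the saddle point? The calculation gives a barrier of 24.2 kcal/mol in electronic energy above the reactant at its lowest located minimum at B3LYP-D3(BJ)/def2-SVP in the gas phase. What separates the two sides? For those I take a reaction energy of 5.6 kcal/mol in electronic energy between the separate, relaxed molecules of the two sides at B3LYP-D3(BJ)/def2-SVP in the gas phase.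

What do these two numbers come to at other levels? I keep the optimised structures and change the level of the single point.

Next I change the basis set alone. The saddle point now stands at a barrier of 24.1 kcal/mol in electronic energy above the reactant at its lowest located minimum at B3LYP-D3(BJ)/def2-TZVP//B3LYP-D3(BJ)/def2-SVP in the gas phase. In electronic energy in the gas phase, the change from B3LYP-D3(BJ)/def2-SVP to B3LYP-D3(BJ)/def2-TZVP//B3LYP-D3(BJ)/def2-SVP moves the barrier, counted from the reactant at its lowest located minimum, by 0.2 kcal/mol, which counts as about the same. For the two sides, I write down a reaction energy of 5.6 kcal/mol in electronic energy between the separate, relaxed molecules of the two sides at B3LYP-D3(BJ)/def2-TZVP//B3LYP-D3(BJ)/def2-SVP in the gas phase.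

Last I change both the functional and the basis set. Here the saddle point stands at a barrier of 24.6 kcal/mol in electronic energy above the reactant at its lowest located minimum at ωB97X-D/6-311+G(d,p)//B3LYP-D3(BJ)/def2-SVP in the gas phase. In electronic energy in the gas phase, the change from B3LYP-D3(BJ)/def2-SVP to ωB97X-D/6-311+G(d,p)//B3LYP-D3(BJ)/def2-SVP moves the barrier, counted from the reactant at its lowest located minimum, by 0.4 kcal/mol, which counts as about the same. For the two sides, this last single point gives a reaction energy of 1.5 kcal/mol in electronic energy between the separate, relaxed molecules of the two sides at ωB97X-D/6-311+G(d,p)//B3LYP-D3(BJ)/def2-SVP in the gas phase.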